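`Clc1ccccc1/[CH:7]=[CH:1]/[O:3][CH2:2][CH:9]=[CH2:8]`

Two bonds define this step: C7-C8 forms and O3-C2 breaks. In the reactant `Clc1ccccc1/[CH:7]=[CH:1]/[O:3][CH2:2][CH:9]=[CH2:8]` an allyl group hangs on the ether oxygen O3 through the methylene carbon C2, and O3 is in turn bound to C1 of a carbon-carbon double bond whose other end, C7, carries the chlorophenyl ring. The free end of the allyl group is the terminal methylene carbon C8. The remaining four changes can be read off the drawn structures. C1-O3 rises to a double bond, giving the aldehyde group of the product `Clc1ccccc1[C@H:7]([CH2:8][CH:9]=[CH2:2])[CH:1]=[O:3]`. C2-C9 rises to a double bond. C7-C1 drops to a single bond, and C9-C8 drops to a single bond. C7 ends up with four different neighbours and becomes a stereocentre. At the saddle point the reacting atoms C1, O3, C2, C9, C8 and C7 form a ring of six atoms, in a boat shape. The saddle point and the minima on both sides were optimised at B3LYP-D3(BJ)/def2-SVP in the gas phase; every other level enters as a single point on those structures. How high is the barrier at the level of the geometries, and what does each of the other levels make of it? As a convention for what comes next, barriers are counted from the reactant at its lowest located minimum; unless something else is named they are given in electronic energy, in the gas phase, at B3LYP-D3(BJ)/def2-SVP. For the saddle point, the barrier in electronic energy above the reactant at its lowest located minimum in the gas phase, always with the saddle point and the minima on both sides as optimised at B3LYP-D3(BJ)/def2-SVP, comes to 29.7 kcal/mol at B3LYP-D3(BJ)/def2-SVP, 28.3 kcal/mol at B3LYP-D3(BJ)/6-31G(d) and 37.7 kcal/mol at ωB97X-D/def2-SVP. How does the energy of the product side compare with that of the reactant side? With the geometries' own level the calculation finds a reaction energy in electronic energy between the separate, relaxed molecules of the two sides at B3LYP-D3(BJ)/def2-SVP in the gas phase that comes to -13.8 kcal/mol. The second level yields a reaction energy in electronic energy between the separate, relaxed molecules of the two sides at B3LYP-D3(BJ)/6-31G(d)//B3LYP-D3(BJ)/def2-SVP in the gas phase that comes to -14.3 kcal/mol. The third level yields a reaction energy in electronic energy between the separate, relaxed molecules of the two sides at ωB97X-D/def2-SVP//B3LYP-D3(BJ)/def2-SVP in the gas phase that comes to -16.3 kcal/mol. What remains is the size of each shift in the barrier. Set against B3LYP-D3(BJ)/def2-SVP, B3LYP-D3(BJ)/6-31G(d)//B3LYP-D3(BJ)/def2-SVP lowers the barrier, counted from the reactant at its lowest located minimum, by 1.4 kcal/mol, both in electronic energy in the gas phase. Set against B3LYP-D3(BJ)/def2-SVP, ωB97X-D/def2-SVP//B3LYP-D3(BJ)/def2-SVP raises the barrier, counted from the reactant at its lowest located minimum, by 8.0 kcal/mol, both in electronic energy in the gas phase.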